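`N#Cc1ccccc1-[c:2]1[n:8][s:3][c:5](=O)[o:1]1`

I start with what is drawn. The five-membered ring runs O1, C2, N8, S3, C5 and closes back on O1. C2 carries the aryl ring, which has a cyano group ortho to C2. C5 carries the carbonyl oxygen and is bonded to S3 and O1.

Here is the step: `N#Cc1ccccc1-[c:2]1[n:8][s:3][c:5](=O)[o:1]1>>N#Cc1ccccc1[C:2]#[N+:8][S-:3].O=[C:5]=[O:1]`.

The step drawn here, read from left to right, is a loss of carbon dioxide from a 1,3,4-oxathiazol-2-one to a nitrile sulfide.

C2-O1 breaks. S3-C5 breaks in the same step. The right side draws C2-N8 as a triple bond and C5-O1 as a double bond. S3 is now the terminal atom with the negative formal charge, and N8 has the positive one.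

How high should the climb be? The forecaster pictured both ring bonds partly broken at the saddle point. It reasoned that the bond order of carbon dioxide would be only partly gained there. The forecaster thought the cyano group should ease the barrier slightly by delocalising charge on the nitrile sulfide. It assumed that twisting of the aryl ring would keep this effect small.

And the energy of the whole step? The forecaster reasoned that two strong ring bonds would be lost against one extra carbonyl pi bond and a tighter carbon-nitrogen bond. It expected very stable carbon dioxide beside a rather unstable dipole. The forecaster judged that the step should be slightly uphill in electronic energy. It thought conjugation of the dipole with the cyanophenyl ring would offset part of that.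

I need a convention before I commit to any energy. Unless something else is named, barriers are counted from the reactant at its lowest located minimum and given in electronic energy, in the gas phase, at ωB97M-V/def2-TZVP//B3LYP-D3(BJ)/def2-SVP.

The climb comes out as a 41.3 kcal/mol barrier at ωB97M-V/def2-TZVP//B3LYP-D3(BJ)/def2-SVP in the gas phase, in electronic energy, above the reactant at its lowest located minimum.

The blind forecast of 33.0 kcal/mol for the barrier in electronic energy above the reactant at its lowest located minimum at ωB97M-V/def2-TZVP//B3LYP-D3(BJ)/def2-SVP in the gas phase turned out 8.3 kcal/mol too low.

Now I keep the geometries and change the method. On the geometries optimised at B3LYP-D3(BJ)/def2-SVP, the saddle point's and those of the minima on both sides, the barrier in electronic energy above the reactant at its lowest located minimum in the gas phase comes to 33.3 kcal/mol at B3LYP-D3(BJ)/def2-SVP, 33.8 kcal/mol at B3LYP-D3(BJ)/6-31G(d), 41.1 kcal/mol at M06-2X/6-31G(d), 40.2 kcal/mol at ωB97X-D/def2-SVP and 41.3 kcal/mol at ωB97M-V/def2-TZVP.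

I compare each level with the geometry's own, one at a time. With B3LYP-D3(BJ)/def2-SVP as the reference, B3LYP-D3(BJ)/6-31G(d)//B3LYP-D3(BJ)/def2-SVP moves the barrier, counted from the reactant at its lowest located minimum, by no more than 0.5 kcal/mol, in electronic energy in the gas phase: the two values count as about the same.

Next I move to another functional. With B3LYP-D3(BJ)/def2-SVP as the reference, M06-2X/6-31G(d)//B3LYP-D3(BJ)/def2-SVP gives a barrier, counted from the reactant at its lowest located minimum, that is 7.8 kcal/mol higher, in electronic energy in the gas phase.

I go on to the last of the shifts. With B3LYP-D3(BJ)/def2-SVP as the reference, ωB97X-D/def2-SVP//B3LYP-D3(BJ)/def2-SVP gives a barrier, counted from the reactant at its lowest located minimum, that is 6.9 kcal/mol higher, in electronic energy in the gas phase.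

Where does the step lead? The path ends with a reaction energy of 16.1 kcal/mol at ωB97M-V/def2-TZVP//B3LYP-D3(BJ)/def2-SVP in the gas phase, in electronic energy, between the minima at the two ends of the path.

The geometry's own level has a reaction energy of 6.5 kcal/mol at B3LYP-D3(BJ)/def2-SVP in the gas phase, in electronic energy, between the minima at the two ends of the path.

The two products stand at a reaction energy of 20.7 kcal/mol at ωB97M-V/def2-TZVP//B3LYP-D3(BJ)/def2-SVP in the gas phase, in electronic energy, between the separate, relaxed molecules of the two sides.

The blind forecast of 8.0 kcal/mol for the reaction energy in electronic energy between the separate, relaxed molecules of the two sides at ωB97M-V/def2-TZVP//B3LYP-D3(BJ)/def2-SVP in the gas phase turned out 12.7 kcal/mol too low.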